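The bonds to be made and broken are named by the atom labels of the reaction `COc1ccc([N:5]=[N+:7]=[N-:1])cc1.C[C:8]#[C:3]Br>>COc1ccc(-[n:5]2[n:7][n:1][c:3](Br)[c:8]2C)cc1`. As drawn, from left to right, this step is a 1,3-dipolar cycloaddition of an azide to an alkyne. Two bonds have to be made, N5-C8 and N1-C3, and each joins an end of the azide chain to a carbon of the alkyne. No bond has to be broken outright. N7-N1 is drawn as a double bond in the azide and C8-C3 as a triple bond in the alkyne, and each links the same two atoms in the product, as a bond of the new ring. The azide partner is a benzene ring with a methoxy group on one carbon and, at the para position, a chain of three nitrogens. N5 is the nitrogen bonded to the benzene ring; N7, in the middle of the chain, carries the formal positive charge; N1, at the free end, carries the formal negative charge. The alkyne partner holds three carbon atoms and one bromine atom. C8 bears a methyl group, C3 bears the bromine, and neither alkyne carbon bears hydrogen. As drawn, N5 pairs with the methyl-bearing C8, and N1 pairs with the bromine-bearing C3. The product holds a new five-membered ring of three nitrogens and two carbons, a triazole, in which N5 bears the methoxyphenyl group, C3 the bromine and C8 the methyl group. All atoms of the two reactants appear in the product. Barriers from the separated molecules, in electronic energy, in the gas phase, on geometries optimised at B3LYP-D3(BJ)/def2-SVP. The barrier of this step: 23.0 kcal/mol at B3LYP/def2-SVP; 15.8 kcal/mol at B3LYP-D3(BJ)/def2-SVP; the move, -7.2 kcal/mol. That move has a median of -6.6 kcal/mol in its class (125 steps computed alike) and runs from -8.0 kcal/mol to -5.2 kcal/mol in eight of ten: this step lies inside that span. A next step of this class computed alike: its barrier at B3LYP/def2-SVP plus the class's median, give or take 1.4 kcal/mol, is what to expect at B3LYP-D3(BJ)/def2-SVP: it held in eight of ten or more of these steps. For this step the sum is 16.4 kcal/mol and the barrier at B3LYP-D3(BJ)/def2-SVP 15.8 kcal/mol: 0.6 kcal/mol apart, within the allowance.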